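`C1CC1[N+:5](=[CH2:4])[O-:8].CO[C:9]#[CH:7]`

Two bonds have to be made: C4-C9 forms between the methylene carbon of the first molecule and the substituted alkyne carbon of the second, and O8-C7 forms between the oxide oxygen and the terminal alkyne carbon. No bond is broken outright. The labelled reaction is `C1CC1[N+:5](=[CH2:4])[O-:8].CO[C:9]#[CH:7]>>CO[C:9]1=[CH:7][O:8][N:5](C2CC2)[CH2:4]1`. In `C1CC1[N+:5](=[CH2:4])[O-:8]` the nitrogen N5 carries a formal positive charge, a cyclopropyl group, a double bond to the methylene carbon C4 and a single bond to the negatively charged oxygen O8. In `CO[C:9]#[CH:7]` the carbon C9 bears the methoxy group and is joined by a triple bond to C7, which carries a hydrogen. The product `CO[C:9]1=[CH:7][O:8][N:5](C2CC2)[CH2:4]1` is a five-membered ring in which the formal charges are gone. In the drawn structures C4-N5 drops to a single bond, and the triple bond of the alkyne is left as a double bond inside the ring. The cyclopropyl group stays on N5 and the methoxy group stays on C9 throughout. At the saddle point the reacting atoms C4, N5, O8, C7 and C9 close a ring of five atoms.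

Several things are open. How high is the climb? Where on the path does the transition state lie? How do the two forming bonds stand at points along the way, and does the change run in one stage or in several?

Two conventions are needed to follow the path. For the energies, the level is B3LYP-D3(BJ)/def2-SVP in the gas phase and the energies are given in electronic energy, unless something else is named; a barrier is counted from the complex of the two partners. For the bonds, by bond order is meant the Wiberg bond order in the IAO basis.

The path is followed from the reactant end, and the thing to watch is the pair of contacts between the two molecules, carbon to carbon on one side and oxygen to carbon on the other. In the calculation, 25% into the stretch of the path in which the bonds change, the electronic energy at B3LYP-D3(BJ)/def2-SVP in the gas phase stands at 14.6 kcal/mol above the complex of the two partners; C4-C9 is 2.25 Å long (bond order 0.22), O8-C7 is 2.37 Å long (0.17).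

The next question is where the top of the profile stands. On this path the transition state comes at 35% of the stretch of the path in which the bonds change, and judged by how far the bond changes have come, the transition state is early. The saddle point corresponds to a barrier in electronic energy above the complex of the two partners at B3LYP-D3(BJ)/def2-SVP in the gas phase that comes to 15.8 kcal/mol. A single-point energy on the same geometries yields a barrier in electronic energy above the complex of the two partners at ωB97M-V/def2-TZVP//B3LYP-D3(BJ)/def2-SVP in the gas phase that comes to 19.0 kcal/mol.

Beyond the saddle point, each new bond can be asked for the place where it passes the midpoint of its change. The computed bond orders show that C4-C9 is half changed at 43% of the stretch of the path in which the bonds change, while O8-C7 is half changed at 56% of that stretch. As for the form of the whole change, along the path the bonds change in one stage.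

What remains is the product end, where the ring contacts can be read as bonds of the heterocycle and the energy can be set against the starting complex. Close to the end of the computed path, 98% into the stretch of the path in which the bonds change, the electronic energy at B3LYP-D3(BJ)/def2-SVP in the gas phase stands at 31.5 kcal/mol below the complex of the two partners; C4-C9 is 1.52 Å long (bond order 0.96), O8-C7 is 1.51 Å long (0.94).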